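A: Look at what sits on the reacting atoms in `CC[C:4]#[N+:2][C-:5](C)[CH:3]=[C:1](C)[CH3:7]>>CC/[CH:4]=[N:2]/[C:5](C)=[CH:3]\[C:1](C)=[CH2:7]`. C4 carries an ethyl group and is triply bonded to N2. C7 is a methyl carbon on C1, and C1 bears a second methyl group. C5 has a methyl group too, and C3 carries one hydrogen.

B: Which bonds change as drawn?

A: H7-C7 breaks and H7-C4 forms. C7-C1 rises to a double bond, C3-C5 rises to a double bond, C1-C3 drops to a single bond, and N2-C4 drops to a double bond. The product is `C=C(C)/C=C(C)\N=C\CC`.

B: And the partner reaction?

A: It starts from `C[C:1]([CH3:7])=[CH:3][C-:5](C)[N+:2]#[C:4]c1ccc(C#N)cc1` and ends at `[CH2:7]=[C:1](C)/[CH:3]=[C:5](C)\[N:2]=[CH:4]\c1ccc(C#N)cc1`. The chain is the same, and the one change is the group on C4: 4-cyanophenyl in place of ethyl.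

B: That puts the change directly on an atom that gains a bond. C7 stands at the other end of the chain, with N2, C5, C3 and C1 between. What does the swap do to the barrier? Does it touch only H7-C4, or H7-C7 as well? And where does the step end?

A: The barrier comes before the rest. What follows is electronic energy at ωB97M-V/def2-TZVP on geometries from B3LYP-D3(BJ)/def2-SVP in the gas phase, with each barrier counted from the reactant at its lowest located minimum, wherever nothing else is named. In the calculation, going from the ethyl member to the 4-cyanophenyl member lowers the barrier in electronic energy above the reactant at its lowest located minimum at ωB97M-V/def2-TZVP//B3LYP-D3(BJ)/def2-SVP in the gas phase by 1.5 kcal/mol, from 14.1 kcal/mol to 12.6 kcal/mol.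

B: Now each transition state. Begin with H7-C4, the bond made at the atom carrying the group, and set H7-C7 beside it. How long are they?

A: H7-C7 at the transition state of the ethyl member, 1.31 Å, is shorter than H7-C4, 1.42 Å. For the other member, H7-C4 at the transition state of the 4-cyanophenyl member, 1.43 Å, is longer than H7-C7, 1.30 Å.

B: How far has each bond come?

A: The bond orders are of Wiberg's kind, in the IAO basis, at B3LYP-D3(BJ)/def2-SVP. On that measure, at the transition state of the ethyl member, H7-C7 and H7-C4 are about equally far along. Likewise, at the transition state of the 4-cyanophenyl member, H7-C7 and H7-C4 are about equally far along.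

B: Set the two members side by side, then.

A: The two members are about the same in the H7-C4 distance, the H7-C7 distance, the mean share of their change in bond order that the two forming and breaking bonds have made and the synchronicity, all at the transition state. As for the place on the path, the transition state is central in both members.

B: And the end of the step, with both products in view?

A: For the step as a whole, the reaction energy in electronic energy between the reactant and the product, each at its lowest located minimum at ωB97M-V/def2-TZVP//B3LYP-D3(BJ)/def2-SVP in the gas phase for the 4-cyanophenyl member, -28.7 kcal/mol, is lower than that for the ethyl member, -27.2 kcal/mol.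

B: What do the energies from the geometry method itself say about the two barriers?

A: The barrier in electronic energy above the reactant at its lowest located minimum at B3LYP-D3(BJ)/def2-SVP in the gas phase for the ethyl member, 11.0 kcal/mol, and that for the 4-cyanophenyl member, 10.1 kcal/mol, are about the same.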